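In `N[CH:2]=[CH2:1].NO[CH:7]=O>>NO[C:7](=O)[CH2:1][CH2:2]N`, C2-H7 and C1-C7 form, C7-H7 breaks and C1-C2 drops to a single bond. A carbon-carbon bond forms, a carbon-hydrogen bond forms, a carbon-hydrogen bond breaks and a carbon-carbon double bond becomes a single bond: this pattern the step shares with the other members of its class, steps that start from two molecules, all from a public data set, all recomputed alike. Of a structure only the changing bonds, and which of them have an atom in common, decide on membership; 10 non-hydrogen atoms is the largest member's size. One molecule, `[CH2:1]=[CH:2]N`, is aminoethene: C1 is the methylene end of its carbon-carbon double bond, with two hydrogens, and C2 is the other end, with one hydrogen and the amino group. Its partner, `NO[CH:7]=O`, is the formate ester of hydroxylamine. C7 there is the formyl carbon, bearing H7, a doubly bonded oxygen and the singly bonded ester oxygen, and that ester oxygen is joined to a nitrogen with two hydrogens. H7 is the one hydrogen on C7, and the atom that receives it is C2, the alkene carbon with the amino group. The alkene carbon that receives C7 is the methylene end, C1. At the saddle point C1, C2, C7 and H7 make up a ring of four atoms. In the product, `N[CH2:2][CH2:1][C:7](=O)ON`, C7 bears C1 where it bore H7, C1 is a methylene group linking C7 and C2, and C2 is a methylene group with the amino group. Electronic energies in the gas phase, barriers from the separated molecules; both levels on geometries from B3LYP-D3(BJ)/def2-SVP. At M06-2X/def2-TZVP this step's barrier is 49.3 kcal/mol, at ωB97M-V/def2-TZVP 48.1 kcal/mol: a move by -1.2 kcal/mol. Among the 86 steps of its class computed alike the median move is -0.3 kcal/mol; between -1.8 kcal/mol and +0.8 kcal/mol lie eight of ten: this step lies inside that span. The class's median move is small, -0.3 kcal/mol, so it is the allowance that counts; take the barrier at M06-2X/def2-TZVP of a next step computed alike and add the median of its class; the barrier at ωB97M-V/def2-TZVP should lie within 1.5 kcal/mol of that: of the steps counted, eight of ten or more bear that out. This step's own barriers, 49.3 kcal/mol at M06-2X/def2-TZVP and 48.1 kcal/mol at ωB97M-V/def2-TZVP, differ by 1.2 kcal/mol; with the median added the sum reads 49.0 kcal/mol and misses by 0.9 kcal/mol: within the allowance. The 86 steps counted include this step.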